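`F[C:3]([CH:8]=[CH2:6])=[CH2:5].C/[CH:7]=[CH:9]/C#N`

Look at the ring of atoms in which the bonds change. At the saddle point the reacting atoms form a ring of six: C3, C5, C7, C9, C6 and C8, and the approach is endo. Four of these atoms come from the diene `[CH2:6]=[CH:8][C:3](=[CH2:5])F`, which carries a fluorine on C3. The other two, C7 and C9, belong to `C/[CH:7]=[CH:9]/C#N`, with a methyl group on C7 and a cyano group on C9. With labels, the whole step reads `F[C:3]([CH:8]=[CH2:6])=[CH2:5].C/[CH:7]=[CH:9]/C#N>>C[C@H:7]1[CH2:5][C:3](F)=[CH:8][CH2:6][C@@H:9]1C#N`.

What has to happen? Two bonds form: C6-C9 is a new bond, and C5-C7 is a new bond. Inside the diene, C6-C8 drops to a single bond and C3-C5 drops to a single bond, while C8-C3 rises to a double bond. In the second molecule, C9-C7 drops to a single bond. The product `C[C@H]1CC(F)=CC[C@@H]1C#N` is a cyclohexene that keeps the fluorine on its double bond and holds the methyl and cyano groups on neighbouring carbons.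

You cannot speak of a barrier until you say how it is counted. Here is the convention: energies are given in electronic energy at B3LYP-D3(BJ)/def2-SVP in the gas phase, unless something else is named, and a barrier is counted from the separated molecules. The saddle point and the minima on both sides were optimised at B3LYP-D3(BJ)/def2-SVP, and every other level is a single point on those structures.

Now the questions. How high is the barrier at the level that found the geometries? What do the other two levels make of the same structures?

Take the barriers one level after another: the barrier in electronic energy above the separated molecules in the gas phase, always with the saddle point and the minima on both sides as optimised at B3LYP-D3(BJ)/def2-SVP, comes to 17.0 kcal/mol at B3LYP-D3(BJ)/def2-SVP, 23.0 kcal/mol at ωB97M-V/def2-TZVP and 20.6 kcal/mol at ωB97X-D/def2-SVP.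

And the reaction energies? For the geometry's own level the calculation finds a -43.6 kcal/mol reaction energy in electronic energy between the separate, relaxed molecules of the two sides at B3LYP-D3(BJ)/def2-SVP in the gas phase. Next you meet a -45.9 kcal/mol reaction energy in electronic energy between the separate, relaxed molecules of the two sides at ωB97M-V/def2-TZVP//B3LYP-D3(BJ)/def2-SVP in the gas phase. The remaining level yields a -51.8 kcal/mol reaction energy in electronic energy between the separate, relaxed molecules of the two sides at ωB97X-D/def2-SVP//B3LYP-D3(BJ)/def2-SVP in the gas phase.

Only now come the shifts against the geometry's own level, in the same order. For the barrier, going from B3LYP-D3(BJ)/def2-SVP to ωB97M-V/def2-TZVP//B3LYP-D3(BJ)/def2-SVP, in electronic energy in the gas phase, raises the barrier, counted from the separated molecules, by 6.0 kcal/mol. With the remaining level, going from B3LYP-D3(BJ)/def2-SVP to ωB97X-D/def2-SVP//B3LYP-D3(BJ)/def2-SVP, in electronic energy in the gas phase, raises the barrier, counted from the separated molecules, by 3.6 kcal/mol.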